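Which groups sit on or next to the reacting atoms in `[N-:5]=[N+:9]=[O:7].COC(C[C:4]#[CH:2])OC>>COC(C[c:4]1[o:7][n:9][n:5][cH:2]1)OC`? As drawn, from left to right, this step is a 1,3-dipolar cycloaddition of nitrous oxide to an alkyne.

On the alkyne `[CH:2]#[C:4]CC(OC)OC`, C2 is the terminal carbon and bears one hydrogen. C4 bears a methylene group, and that methylene group is joined to a carbon carrying two methoxy groups and a hydrogen. Nitrous oxide `[N-:5]=[N+:9]=[O:7]` is an unbranched chain of three atoms: N5 at one end with a formal negative charge, N9 in the middle with a formal positive charge, and O7 at the other end.

Which bonds change? Two bonds form, O7-C4 and N5-C2: the oxygen end of the chain goes to the substituted alkyne carbon, the nitrogen end to the terminal one. C4-C2 is drawn triple in the alkyne, while O7-N9 and N9-N5 are drawn double in nitrous oxide. All three become bonds of the new ring.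

What is new in the product? `COC(C[c:4]1[cH:2][n:5][n:9][o:7]1)OC` holds a five-membered ring with no formal charges, in which C4 bears O7 and the methylene group, and C2 bears N5 and its hydrogen.

Counted from the separated molecules: electronic energies, gas phase, geometries from B3LYP-D3(BJ)/def2-SVP throughout.

The barrier of this step: 22.4 kcal/mol at B3LYP-D3(BJ)/def2-SVP; 27.9 kcal/mol at ωB97M-V/def2-TZVP; the move, +5.5 kcal/mol. In its class the 119 steps computed alike have a median move of +5.5 kcal/mol; the middle eight tenths reach from +5.1 kcal/mol to +5.8 kcal/mol: this step lies inside that span. For a next step of this class computed alike: add the class's median to the barrier at B3LYP-D3(BJ)/def2-SVP and allow for 0.4 kcal/mol: in eight of ten or more of these steps the sum lay that near the barrier at ωB97M-V/def2-TZVP. Before anything is added, this step's two barriers stand 5.5 kcal/mol apart; the sum comes to 27.9 kcal/mol with the median, 0.0 kcal/mol away: within the allowance. The 119 steps counted include this step.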